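Seeing the two structures, the forecaster thought of a rather reactive chain of three nitrogens meeting a plain alkyne. The step as drawn is `C/[N:6]=[N+:3](\C)[N-:5]c1ccccc1.C[C:9]#[CH:7]>>C[N:6]1[N:3](C)[N:5](c2ccccc2)[C:9](C)=[CH:7]1`. As drawn, from left to right, this step is a 1,3-dipolar cycloaddition of an azimine to an alkyne. Partner A is `C/[N:6]=[N+:3](\C)[N-:5]c1ccccc1`, which bears N3, N5 and N6, and partner B is `[CH:7]#[C:9]C`, which bears C7 and C9.

Start with what the drawing shows. N3 sits in the middle of the chain with a methyl group and a formal positive charge. N6 carries a methyl group, and N5 carries a phenyl group and the formal negative charge. On the other side, C7 is the open end of the triple bond and C9 carries the methyl group. Two bonds form, N6-C7 and N5-C9, and the product has a ring of five atoms, three nitrogens and two carbons. N6-N3 drops to a single bond. C7-C9 starts as a triple bond and ends as a double bond.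

The forecaster reasoned that partner A is a high-lying, reactive partner. That should keep the barrier down, though the barrier should still be real, because the alkyne would have to bend. With only a methyl group on it, N6 should reach the open end at C7 with ease. With the phenyl group beside it and a methyl group on C9, N5 should have the harder approach. The forecaster pictured N5 as the less eager end, with its lone pair density shared with the phenyl ring. The forecaster concluded that N5-C9 should be the longer of the two at the transition state and N6-C7 the shorter. It reasoned that a charge-separated chain and a pi bond giving way to two new sigma bonds should release a great deal of energy. That should put the transition state early, with both new bonds still long and the alkyne bent only a little.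

Now the calculation takes over. Energies are given in electronic energy with zero-point energy at ωB97M-V/def2-TZVP//B3LYP-D3(BJ)/def2-SVP in the gas phase, unless something else is named, and a barrier is counted from the complex of the two partners. How high is the climb? The calculation arrives at a 24.2 kcal/mol barrier in electronic energy with zero-point energy above the complex of the two partners at ωB97M-V/def2-TZVP//B3LYP-D3(BJ)/def2-SVP in the gas phase. The blind forecast of 14.0 kcal/mol for the barrier in electronic energy with zero-point energy above the complex of the two partners at ωB97M-V/def2-TZVP//B3LYP-D3(BJ)/def2-SVP in the gas phase came out 10.2 kcal/mol too low. For the step as a whole, the computed figure is a reaction energy in electronic energy with zero-point energy between the minima at the two ends of the path at ωB97M-V/def2-TZVP//B3LYP-D3(BJ)/def2-SVP in the gas phase that comes to -45.5 kcal/mol. The path has a single stage. Its saddle point carries a single imaginary frequency of 403i cm-1, and of the stretching of the two forming bonds in the imaginary mode, N6-C7 makes up 59%.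

Next comes the geometry, the distances across which the new bonds must close. On the methyl side, the optimised structure has N6-C7 measuring 2.01 Å at the transition state. The forecast of 2.15 Å for N6-C7 came out 0.14 Å too long, which counts as a hit. On the phenyl side, the same structure has N5-C9 measuring 2.24 Å. The forecast of 2.32 Å for N5-C9 came out 0.08 Å too long, which counts as a hit. For scale, the finished ring has N6-C7 measuring 1.40 Å at the product end of the path and N5-C9 measuring 1.46 Å.

Which gap between the frontier orbitals of the two partners is the narrower one? The calculation places the HOMO of partner A at -5.4 eV at B3LYP-D3(BJ)/def2-SVP, and partner B has the HOMO of partner B at -7.3 eV at B3LYP-D3(BJ)/def2-SVP. The gap from the HOMO of partner A to the LUMO of partner B at B3LYP-D3(BJ)/def2-SVP, 6.7 eV, is larger than the gap from the HOMO of partner B to the LUMO of partner A at B3LYP-D3(BJ)/def2-SVP, 5.9 eV.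

How far have the bonds come at the top of the climb? The charges are IAO charges and the bond orders are of Wiberg's kind, in the IAO basis, at B3LYP-D3(BJ)/def2-SVP. Among the new bonds, the computed structure has N6-C7 with a bond order of 0.41 at the transition state and N5-C9 with a bond order of 0.30. Within the partners it has N6-N3 with a bond order of 1.29, N3-N5 with a bond order of 1.27 and C7-C9 with a bond order of 2.43. Then the charge on each partner: partner A has given up 0.03 e of charge at the transition state, and partner B has taken up 0.03 e of charge at the transition state. N6-C7 has made 37% of its change in bond order at the transition state, and N5-C9 has made 31% of its change in bond order. The two forming bonds have made 34% of their change in bond order on average, alongside a synchronicity of 0.91 at the transition state. Concerning the look of the saddle point, the blind forecast that the transition state would be early holds: the transition state is early.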